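We can read the bonds to be made and broken off `C[O:2][CH2:5]/[N:3]=[CH:7]\N>>C[O:2][CH:7](N)[N:3]=[CH2:5]`: C7-O2 forms and C5-O2 breaks. Let us go through the drawing slowly. On the left, O2 carries a methyl group and is joined to the methylene carbon C5. C5 is joined to N3, and N3 is double-bonded to C7, which also bears the amino group. On the right, O2 is joined to C7, the amino group is still on C7, and C5 is now a methylene end on N3. C7-N3 drops to a single bond and C5-N3 rises to a double bond. No hydrogen changes place, so what we have on the board is a methoxy group passing from one carbon to the other across a nitrogen.

At the saddle point of this shift, the reacting atoms O2, C5, N3 and C7 form a ring of four atoms. The saddle point and the minima on both sides are optimised at B3LYP-D3(BJ)/def2-SVP, and every other level we bring in is a single point on those geometries. How high does this saddle point stand above the reactant? How far does that number differ from level to level? And where does the product end of the path come out?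

One convention for the board: unless something else is named, an energy here is an electronic energy at B3LYP-D3(BJ)/def2-SVP in the gas phase, and a barrier is counted from the minimum at the reactant end of the path. Where the geometries are found, the calculation gives a barrier in electronic energy above the minimum at the reactant end of the path at B3LYP-D3(BJ)/def2-SVP in the gas phase that comes to 64.3 kcal/mol. Now the single points. The first returns a barrier in electronic energy above the minimum at the reactant end of the path at B3LYP/def2-SVP//B3LYP-D3(BJ)/def2-SVP in the gas phase that comes to 64.6 kcal/mol. Beneath it we write a barrier in electronic energy above the minimum at the reactant end of the path at M06-2X/def2-TZVP//B3LYP-D3(BJ)/def2-SVP in the gas phase that comes to 71.3 kcal/mol. The third brings a barrier in electronic energy above the minimum at the reactant end of the path at ωB97M-V/def2-TZVP//B3LYP-D3(BJ)/def2-SVP in the gas phase that comes to 66.9 kcal/mol.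

Now the product end of the path, taken in the same order. We begin with a reaction energy of 12.1 kcal/mol in electronic energy between the minima at the two ends of the path at B3LYP-D3(BJ)/def2-SVP in the gas phase. The first single point has a reaction energy of 11.9 kcal/mol in electronic energy between the minima at the two ends of the path at B3LYP/def2-SVP//B3LYP-D3(BJ)/def2-SVP in the gas phase. Beneath it comes a reaction energy of 10.6 kcal/mol in electronic energy between the minima at the two ends of the path at M06-2X/def2-TZVP//B3LYP-D3(BJ)/def2-SVP in the gas phase. The third entry is a reaction energy of 9.8 kcal/mol in electronic energy between the minima at the two ends of the path at ωB97M-V/def2-TZVP//B3LYP-D3(BJ)/def2-SVP in the gas phase.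

The barriers stand in a column on the board, so we return to them and take the differences in the order we wrote them. For the first single point, set against B3LYP-D3(BJ)/def2-SVP, B3LYP/def2-SVP//B3LYP-D3(BJ)/def2-SVP moves the barrier, counted from the minimum at the reactant end of the path, by 0.4 kcal/mol, which counts as about the same, both in electronic energy in the gas phase. For the second, set against B3LYP-D3(BJ)/def2-SVP, M06-2X/def2-TZVP//B3LYP-D3(BJ)/def2-SVP raises the barrier, counted from the minimum at the reactant end of the path, by 7.0 kcal/mol, both in electronic energy in the gas phase. For the third, set against B3LYP-D3(BJ)/def2-SVP, ωB97M-V/def2-TZVP//B3LYP-D3(BJ)/def2-SVP raises the barrier, counted from the minimum at the reactant end of the path, by 2.7 kcal/mol, both in electronic energy in the gas phase.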